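A: Start with what is drawn: `FC(F)(F)[C:7]1=[N:9][C@H:8](F)[CH2:2]1>>FC(F)(F)[C:7](=[CH2:2])/[N:9]=[CH:8]\F`. The left side is a four-membered ring. C7 bears the trifluoromethyl group, C8 bears a fluorine and a hydrogen, and C2 is a methylene group. N9 bears no substituent.

B: So C2 links C7 to C8 on one side of the ring, and N9 links them on the other?

A: Yes. C7 and N9 share the double bond of the ring, and the other three ring bonds are drawn single.

B: And the right side?

A: There the ring is gone, and the four atoms form an open chain in the order C2, C7, N9, C8. C2-C8 breaks. C2-C7 rises to a double bond, which makes the methylene group a chain end. N9-C8 rises to a double bond, and C8 still bears its fluorine and its hydrogen. C7-N9 drops to a single bond. The trifluoromethyl group stays on C7.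

B: What do we call this step?

A: As drawn, from left to right, this step is a four-electron ring opening of a 1-azetine.

B: Now let us look at C2-C8.

A: Unless something else is named, an energy here is an electronic energy at B3LYP-D3(BJ)/def2-SVP in the gas phase, and a barrier is counted from the minimum at the reactant end of the path. By bond order is meant the Wiberg bond order in the IAO basis. For C2-C8, 4% into the stretch of the path in which the bonds change, the electronic energy at B3LYP-D3(BJ)/def2-SVP in the gas phase stands at 18.2 kcal/mol above the minimum at the reactant end of the path; C2-C8 is 1.74 Å long (bond order 0.91).

B: Where does the transition state lie?

A: The transition state comes at 53% of the stretch of the path in which the bonds change.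

B: How far along the stretch does C2-C8 get through its change?

A: C2-C8 reaches half of its change at 54% of that stretch.

B: And how far has the bond change as a whole come at the transition state?

A: Judged by how far the bond change has come at the transition state, 48% (under 40% early, over 60% late), the transition state is central; the per cent of the stretch says where it lies on the way, which is another measure. The path runs in one stage.

B: How high is the barrier?

A: The climb comes out as a 41.2 kcal/mol barrier in electronic energy above the minimum at the reactant end of the path at B3LYP-D3(BJ)/def2-SVP in the gas phase, and beside it stands a 44.6 kcal/mol barrier in electronic energy above the minimum at the reactant end of the path at ωB97M-V/def2-TZVP//B3LYP-D3(BJ)/def2-SVP in the gas phase.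

B: What does C2-C8 look like on the far side of the saddle point?

A: 73% into the stretch of the path in which the bonds change, the electronic energy at B3LYP-D3(BJ)/def2-SVP in the gas phase stands at 35.8 kcal/mol above the minimum at the reactant end of the path; C2-C8 is 2.26 Å long (bond order 0.30). The point at 73% of that stretch is not the path's end: its energy stands 48.9 kcal/mol above the minimum at the product end of the path. The calculation finds a reaction energy in electronic energy between the minima at the two ends of the path at B3LYP-D3(BJ)/def2-SVP in the gas phase that comes to -13.1 kcal/mol.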